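Begin with the ring of six atoms in which the bonds change, and take it from the step as drawn: `CCO[C@@H:7]([CH:8]=[CH2:3])[O:1][C:5](C(F)(F)F)=[NH:9]>>CCO/[CH:7]=[CH:8]\[CH2:3][NH:9][C:5](C(F)(F)F)=[O:1]`. Walk round it with me. O1 is bonded to C5, which carries the trifluoromethyl group, and C5 is double-bonded to N9. Going the other way from O1 you reach C7, which carries the ethoxy group, then C8, then C3, with a double bond between C8 and C3. N9 and C3 are the two ends of this chain, and the reactant has no bond between them.

What has to happen? N9-C3 forms and O1-C7 breaks. C5-O1 rises to a double bond and N9-C5 drops to a single bond. C7-C8 rises to a double bond and C8-C3 drops to a single bond. The step drawn here, read from left to right, is a [3,3]-sigmatropic rearrangement of an allylic imidate to an amide (the Overman type). In the optimised transition state the six atoms form a chair.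

Now, how high is the barrier? When a colleague quotes you "the barrier", which number do you hear? Does it move with the kind of energy? Does it move with the starting point of the count? Take these in turn.

In this lecture, energies are given in electronic energy at ωB97M-V/def2-TZVP//B3LYP-D3(BJ)/def2-SVP in the gas phase and a barrier is counted from the reactant at its lowest located minimum, unless something else is named. The calculation assigns the step a 28.4 kcal/mol barrier in electronic energy above the reactant at its lowest located minimum at ωB97M-V/def2-TZVP//B3LYP-D3(BJ)/def2-SVP in the gas phase.

What happens when you go beyond the bare electronic energy? Zero-point energy comes next, and the step carries a 27.4 kcal/mol barrier in electronic energy with zero-point energy above the reactant at its lowest located minimum at ωB97M-V/def2-TZVP//B3LYP-D3(BJ)/def2-SVP in the gas phase. At B3LYP-D3(BJ)/def2-SVP in the gas phase, electronic energy with zero-point energy in place of electronic energy moves the barrier, counted from the reactant at its lowest located minimum, by 1.0 kcal/mol: the two values count as about the same. Enthalpy is the next rung, with a 27.1 kcal/mol barrier in enthalpy above the reactant at its lowest located minimum at ωB97M-V/def2-TZVP//B3LYP-D3(BJ)/def2-SVP in the gas phase. At B3LYP-D3(BJ)/def2-SVP in the gas phase, enthalpy in place of electronic energy lowers the barrier, counted from the reactant at its lowest located minimum, by 1.3 kcal/mol.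

Then comes free energy. The free energy of activation is the free energy of the transition state minus that of the reactant, with the thermal motion of both included. The harmonic treatment yields a 28.5 kcal/mol barrier in free energy (harmonic, 1 atm) above the reactant at its lowest located minimum at ωB97M-V/def2-TZVP//B3LYP-D3(BJ)/def2-SVP in the gas phase. At B3LYP-D3(BJ)/def2-SVP in the gas phase, free energy (harmonic, 1 atm) in place of electronic energy moves the barrier, counted from the reactant at its lowest located minimum, by 0.1 kcal/mol: the two values count as about the same. What of the low modes? Treated after Grimme, they bring a 28.1 kcal/mol barrier in free energy (low modes after Grimme, 1 atm) above the reactant at its lowest located minimum at ωB97M-V/def2-TZVP//B3LYP-D3(BJ)/def2-SVP in the gas phase. And the standard state? Switch it, and the computed values are a 28.5 kcal/mol barrier in free energy (harmonic, 1 M) above the reactant at its lowest located minimum at ωB97M-V/def2-TZVP//B3LYP-D3(BJ)/def2-SVP in the gas phase and a 28.1 kcal/mol barrier in free energy (low modes after Grimme, 1 M) above the reactant at its lowest located minimum at ωB97M-V/def2-TZVP//B3LYP-D3(BJ)/def2-SVP in the gas phase.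

Where does the count start? Every barrier so far starts from the reactant at its lowest located minimum. The minimum at the reactant end of the path is a starting point of its own, and from there the calculation has a 26.4 kcal/mol barrier in electronic energy above the minimum at the reactant end of the path at ωB97M-V/def2-TZVP//B3LYP-D3(BJ)/def2-SVP in the gas phase.

Where does the step lead? The step has a reaction energy that comes to -18.7 kcal/mol in electronic energy between the minima at the two ends of the path at ωB97M-V/def2-TZVP//B3LYP-D3(BJ)/def2-SVP in the gas phase. It also shows a reaction energy that comes to -23.2 kcal/mol in electronic energy between the minima at the two ends of the path at B3LYP-D3(BJ)/def2-SVP in the gas phase.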